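`CCC/[C:4](C)=[S+:9]/[O-:7].CC(C)[C:5]#[CH:1]>>CCC[C@@:4]1(C)[S:9][O:7][CH:1]=[C:5]1C(C)C`

`CCC/[C:4](C)=[S+:9]/[O-:7].COC(=O)C[C:5]#[CH:1]>>CCC[C@:4]1(C)[S:9][O:7][CH:1]=[C:5]1CC(=O)OC`

Read from left to right, both reactions drawn here are of one class: each is a 1,3-dipolar cycloaddition of a sulfine (a thiocarbonyl oxide) to an alkyne.

The single change between the two structures is the group on C5 of the alkyne, an atom that gains a bond in the reaction: the isopropyl member carries an isopropyl group there, and the (methoxycarbonyl)methyl member carries a (methoxycarbonyl)methyl group, a methylene unit bonded to C5 that bears a methyl ester group. Both members share one sulfine as the partner of the alkyne. Its C4 carries a methyl and a propyl group and is doubly bonded to S9, which bears a formal positive charge; S9 is singly bonded to O7, which bears a formal negative charge. Each alkyne is terminal: C1 carries a hydrogen and is triply bonded to C5. Two bonds form in both reactions, C4-C5 and O7-C1, and no bond breaks as drawn. C4-S9 drops to a single bond, and C5-C1 is a double bond in the product. Each product is a neutral five-membered ring of C4, S9, O7, C1 and C5, with the sulfur bonded to the oxygen; C4 keeps its methyl and propyl groups, C1 its hydrogen, and C5 the group that differs.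

Both media are asked on one set of geometries, optimised in the gas phase; a gap is called only where it is larger than 1.0 kcal/mol; both members' barriers are counted from the separated molecules; the numbers compared are electronic energies at B3LYP-D3(BJ)/def2-SVP. In the gas phase the barrier is 15.9 kcal/mol for the isopropyl member and 14.6 kcal/mol for the (methoxycarbonyl)methyl member: the two lie 1.3 kcal/mol apart, and the (methoxycarbonyl)methyl member has the lower barrier. In a conductor-like polarizable continuum model of toluene the calculation gives 17.7 kcal/mol for the isopropyl member and 17.5 kcal/mol for the (methoxycarbonyl)methyl member: 0.2 kcal/mol apart, and so too close to call. The isopropyl member's barrier moves by +1.8 kcal/mol from the gas phase to the conductor-like model of toluene, the (methoxycarbonyl)methyl member's by +2.9 kcal/mol: the gap (the (methoxycarbonyl)methyl member's barrier less the isopropyl member's) goes from -1.3 kcal/mol to -0.2 kcal/mol and so moves by 1.1 kcal/mol. Taking the counted pairs of the class together, 562 pairs of 457 reactions, the same change of medium moves a barrier by 1.6 kcal/mol in the median and a pair's gap by 0.2 kcal/mol, sizes without sign; eight of ten gaps move by 0.5 kcal/mol or less; among the 276 pairs with a called gap in the gas phase the order is the same in the conductor-like model of toluene for 243, the other way round for none and too close to call for 33; this pair is one of those counted. Where a further pair of the class comes in, the gap in the gas phase carries over to the conductor-like model of toluene as it is, within 0.5 kcal/mol in eight cases of ten; a single barrier is another matter: its median move, 1.6 kcal/mol, is at least twice the gap's, 0.2 kcal/mol; none of these numbers says how accurate the continuum model is. Here the gap moves by 1.1 kcal/mol and so lies beyond the 0.5 kcal/mol that eight of ten keep; and the order that is called in the gas phase cannot be called in the conductor-like model of toluene.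

How often such an estimate holds was counted on some computed cases of the class; for further cases it may hold less often.

A basis as small as def2-SVP describes oxidised sulfur poorly. On the same geometries the more reliable ωB97M-V/def2-TZVP gives gas-phase barriers of 26.1 kcal/mol for the isopropyl member and 25.5 kcal/mol for the (methoxycarbonyl)methyl member.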